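`C[C@@H:2]1[CH:7]=[C:9](c2cccnc2)[O:3]1`

O3-C2, O3-C9, C7-C2 and C9-C7 are the bonds to watch in this reaction: `C[C@@H:2]1[CH:7]=[C:9](c2cccnc2)[O:3]1>>C/[CH:2]=[CH:7]/[C:9](c1cccnc1)=[O:3]`. On the left stands a four-membered ring of one oxygen and three carbons, with a methyl group and a pyridine ring attached. On the right stands an open-chain ketone that carries the same two groups. As drawn, from left to right, this step is a four-electron ring opening of a 2H-oxete.

Start with the bookkeeping, one bond at a time. The ring of the reactant runs O3, C2, C7, C9 and back to O3. O3-C2 breaks, and that link is gone in the product. In this step no bond forms between atoms that were unbonded. The other three changes all stay within the chain of atoms that remains. C7-C2 rises to a double bond. O3-C9 rises to a double bond, and this is the carbonyl of the ketone. C9-C7 drops to a single bond. Both sides hold the same atoms; nothing comes in and nothing leaves. Read as a line, the product runs O3, C9, C7, C2, and the reactant is that same line with its two ends, O3 and C2, joined.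

Now what each reacting atom bears. C2 carries a methyl group and one hydrogen, and in the reactant it is a stereocentre as drawn. In the product it is an alkene carbon with that same methyl group and hydrogen, so the stereocentre is gone. C7 carries one hydrogen on both sides and stands between C2 and C9. C9 carries the pyridine ring on both sides, bonded through a ring carbon that has one ring carbon between it and the ring nitrogen. The pyridine ring keeps its bonds as drawn. O3 carries no group: it is bonded to C2 and C9 on the left, and to C9 alone on the right. The product is drawn with the C7-C2 double bond trans, the methyl group and C9 on opposite sides of it. The carbonyl at C9 stands next to that double bond, with the pyridine ring on the carbonyl carbon.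

At B3LYP-D3(BJ)/def2-SVP in the gas phase: electronic energies, counted from the minimum at the reactant end of the path; a bond's progress is the share made of its change in Wiberg bond order between the path's two ends. 22.8 kcal/mol is the barrier, -26.5 kcal/mol the reaction energy. At the saddle point O3-C2 measures 1.97 Å (bond order 0.51). The breaking bond has come 46% of its way at the saddle point; the 216 steps of its class computed alike show a median of 48%, eight of ten between 45% and 57%: this step lies at the lower edge of that span, within a point of its end. These steps split at their median reaction energy, -27.6 kcal/mol: the more downhill half has its saddle points at a median of 48%, the other half at 50%: 2 points apart, the more downhill half the less far along, but step by step the tie is weak (a correlation of +0.23 between reaction energy and progress; under +0.50): in this class the two halves do not part clearly; this step is of the less downhill half. From class to class: of the 154 classes computed alike, the third whose median reaction energies are the most downhill (-108.0 kcal/mol to -35.0 kcal/mol) has its classes' saddle points at a median of 26%, the middle third 39%, the third at the uphill end (-10.0 kcal/mol to +38.3 kcal/mol) 51%; this step's class, at -27.6 kcal/mol, is of the middle third; for related steps textbooks know this direction, the more downhill the earlier the saddle point, as the Hammond postulate. In this step's class the bonds have come within 9 points of the class's median in eight of ten or more of the steps: so much to allow for on a next step of the class.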